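`O=[C:1]=[CH:3]Cl.N#Cc1cccc([CH:6]=[O:4])c1`

Two bonds have to be made in this step, C3-C6 and C1-O4, and two double bonds are reduced: C3-C1 drops to a single bond and C6-O4 drops to a single bond. No bond breaks outright. The whole change, with labels on the atoms involved, is `O=[C:1]=[CH:3]Cl.N#Cc1cccc([CH:6]=[O:4])c1>>N#Cc1cccc([C@@H:6]2[C@@H:3](Cl)[C:1](=O)[O:4]2)c1`.

One reactant is chloroketene, `O=[C:1]=[CH:3]Cl`, a chain of four heavy atoms. C1 is its central carbon: it carries a double bond to an unlabelled oxygen, a double bond to C3, and no hydrogen. C3 is the end carbon of the chain and bears one hydrogen and the chlorine atom. The other reactant, `N#Cc1cccc([CH:6]=[O:4])c1`, is a benzaldehyde with a cyano group on the benzene ring, meta to the aldehyde group. C6 is the aldehyde carbon, bearing one hydrogen and the benzene ring, and O4 is the aldehyde oxygen. The cyano group sits on a ring carbon of its own and is attached to neither C6 nor O4.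

The product, `N#Cc1cccc([C@@H:6]2[C@@H:3](Cl)[C:1](=O)[O:4]2)c1`, contains a four-membered ring of three carbons and one oxygen, a cyclic ester. Its ring atoms run C1, C3, C6, O4 in that order. C1 is now the carbonyl carbon of the ester and keeps the unlabelled oxygen as its exocyclic double-bonded partner. O4 has become the ring oxygen of the ester. C3 keeps its chlorine and its hydrogen and stands next to the carbonyl carbon. C6 keeps its hydrogen and the benzene ring, which still carries the cyano group in the meta position. C3 and C6 are both stereocentres in the product, and the drawn structure specifies the configuration at each.

As drawn, this reaction is a [2+2] cycloaddition of a ketene with a carbonyl compound to a beta-lactone; a card of that class is counted over 40 such reactions that we have computed ourselves, each with a path that joins its two ends; all of them pair a monosubstituted ketene with an aromatic aldehyde. At ωB97M-V/def2-TZVP//B3LYP-D3(BJ)/def2-SVP in the gas phase, all energies are electronic; a barrier counts from the separated molecules. On the card the middle eight tenths of the barriers run from 12.4 kcal/mol to 24.0 kcal/mol, around a median of 19.0 kcal/mol. With each member left out in turn, the median of the others misses its barrier by 3.7 kcal/mol on the mean and comes within two kcal/mol for 30% of them. The card's estimate for this reaction, made without it, comes to 19.1 kcal/mol. Its calculated barrier is 16.9 kcal/mol. Against the card's middle eight tenths this barrier lies inside the span. The estimate came out 2.2 kcal/mol too high, a miss smaller than the card's mean error of 3.7 kcal/mol. At the saddle point, C3-C6 measures 2.45 Å to 2.60 Å in eight of ten of the card's reactions, 2.54 Å by the card's estimate and 2.57 Å in the calculation; C1-O4 measures 1.62 Å to 1.78 Å in eight of ten of the card's reactions, 1.70 Å by the card's estimate and 1.66 Å in the calculation. By how far its bonds have changed, this is an early transition state.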